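Notes for later, reading straight off the drawing: `COC(=O)[c:1]1c(=O)o[cH:2][cH:6][cH:9]1.CS/[CH:3]=[CH:8]/C>>COC(=O)[C@:1]12C(=O)O[C@H:2]([CH:6]=[CH:9]1)[C@@H:3](SC)[C@@H:8]2C`. Groups at the reacting atoms are what I want to pin down. In the pyrone `COC(=O)[c:1]1[cH:9][cH:6][cH:2]oc1=O`, C1 carries the ester group, a methyl ester attached through its carbonyl carbon. C1 is also bonded to the ring carbonyl carbon, so it stands between two carbonyl carbons and has no hydrogen. C2, at the other end of the reacting stretch, carries one hydrogen and is bonded to the ring oxygen. C9 and C6, the two atoms between C1 and C2, each carry one hydrogen and no other group. In the alkene `C/[CH:8]=[CH:3]/SC`, C3 carries one hydrogen and the methylthio group, attached through sulfur, while C8 carries one hydrogen and a methyl group. Those two groups stand trans across the double bond as drawn.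

The step drawn here, read from left to right, is a Diels-Alder reaction of a 2-pyrone with an alkene.

Now the bonds. The pyrone ring as drawn contains a diene: a double bond C1-C9, a single bond C9-C6 and a double bond C6-C2. Two bonds form. C1-C8 forms between the ester-bearing carbon and the methyl-bearing carbon, and C2-C3 forms between the carbon next to the ring oxygen and the sulfur-bearing carbon. The drawing has no bond breaking. C1-C9 drops to a single bond, C6-C2 drops to a single bond, and C8-C3 drops to a single bond, while C9-C6 rises to a double bond.

That gives the product `COC(=O)[C@@:1]12[CH:9]=[CH:6][C@@H:2](OC1=O)[C@@H:3](SC)[C@@H:8]2C`. C1 now has no hydrogen and holds the ester group, the ring carbonyl carbon, C9 and C8. C2 holds the ring oxygen, C6, C3 and its hydrogen. The ring carbonyl carbon and ring oxygen stay in place and link C1 to C2, alongside the link through C9 and C6 and the link through C8 and C3. The methylthio group stays on C3 and the methyl group stays on C8. C1, C2, C3 and C8 are all drawn with a defined configuration.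

Counted from the complex of the two partners, the energies are electronic, at B3LYP-D3(BJ)/def2-SVP in the gas phase; how far a bond has come is measured by the share made of its change in Wiberg bond order from end to end of the path. 26.2 kcal/mol is the barrier, -13.9 kcal/mol the reaction energy. The saddle point in numbers: C1-C8 2.26 Å (bond order 0.36) and C2-C3 2.10 Å (bond order 0.45). There the two forming bonds have come 43% of their way on the mean; in its class, 181 steps computed alike, the median is 40% and eight of ten lie between 37% and 43%: this step lies at the upper edge of that span, within a point of its end. Halved at the median of their reaction energies, -14.4 kcal/mol, these steps show a median of 40% at the saddle points of the more downhill half and of 41% in the other half: within a point of each other: in this class the two halves do not part; this step is of the less downhill half. Beside two other classes computed alike, from the most downhill on, each with its median reaction energy and the median of how far the bonds have come at its saddle points: 395 steps of the kind a 1,3-dipolar cycloaddition of a nitrile sulfide to an alkyne: -75.2 kcal/mol, 18%; this step's own class, 181 steps: -14.4 kcal/mol, 40%; 51 steps of the kind a ring opening of an aziridine to an azomethine ylide: -1.2 kcal/mol, 58%. On a next step of this step's class allow for 3 points to either side of the class's median: eight of ten or more of its steps lie within that. On the same geometries the more reliable ωB97M-V/def2-TZVP gives this step a reaction energy of -22.1 kcal/mol. At ωB97M-V/def2-TZVP the median reaction energy for this step's class would be about -21 kcal/mol in place of -14.4 kcal/mol. At ωB97M-V/def2-TZVP the median reaction energy for the 1,3-dipolar cycloaddition of a nitrile sulfide to an alkyne would be about -83 kcal/mol in place of -75.2 kcal/mol. At ωB97M-V/def2-TZVP the median reaction energy for the ring opening of an aziridine to an azomethine ylide would be about +7 kcal/mol in place of -1.2 kcal/mol, so over half of the steps counted for it are uphill, not downhill.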